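In `O=[c:3]1[o:5][n:1][c:4](-[c:8]2ccc(-c3ccccn3)nc2)[o:2]1>>O=[C:3]=[O:5].c1ccc(-c2cc[c:8]([N:1]=[C:4]=[O:2])cn2)nc1`, C8-N1 has to be made, and C8-C4, N1-O5 and C3-O2 have to be broken, which takes the ring carbon C8 off C4, puts it on N1, and releases C3 from the ring together with O5. The starting molecule is built around a five-membered ring of C3, O5, N1, C4 and O2. C3 is a carbonyl carbon, with its oxygen outside the ring, and it sits between the two ring oxygens O5 and O2. O5 is joined to the ring nitrogen N1, and N1 is joined by a double bond to C4, which closes the ring through O2. The one group on this ring stands on C4: a pyridine ring attached through C8. One carbon separates C8 from the nitrogen of that pyridine. The carbon opposite C8 carries another pyridine ring, attached through the carbon next to its nitrogen. One product is carbon dioxide: O5-C3 rises to a double bond, and C3 now bears O5 and its old carbonyl oxygen. The other product is an isocyanate: C4-O2 rises to a double bond, C4 now bears N1 and O2, and N1 now carries the pyridine ring.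

A card (a summary in numbers, counted over reactions of one class) of this reaction's class rests on 50 reactions that we have computed ourselves; each is, as drawn, a loss of carbon dioxide from a dioxazolone to an isocyanate (the Lossen type); without exception they start from a 1,4,2-dioxazol-5-one whose position 3 bears a pyridin-3-yl ring with a group at its own position 6. At ωB97M-V/def2-TZVP//B3LYP-D3(BJ)/def2-SVP in the gas phase, all energies are electronic; a barrier counts from the minimum at the reactant end of the path. The card's median barrier is 44.5 kcal/mol, and eight of ten of its barriers lie between 44.1 kcal/mol and 45.0 kcal/mol. The card checks itself: one member is left out and estimated by the median of the rest, and so each in turn; the mean miss is 0.3 kcal/mol, and for 100% of the members the estimate comes within two kcal/mol. For this reaction the estimate, the median of the other members, is 44.5 kcal/mol. This reaction's barrier from the calculation itself is 44.5 kcal/mol. This barrier lies inside the span in which eight of ten of the card's barriers lie. The estimate came out exactly right, to the tenth; the card's mean error is 0.3 kcal/mol. At the saddle point, C8-N1 spans 2.13 Å to 2.16 Å over the card's middle eight tenths, is estimated at 2.15 Å and calculated at 2.14 Å; C8-C4 spans 1.52 Å to 1.53 Å over the card's middle eight tenths, is estimated at 1.52 Å and calculated at 1.52 Å; N1-O5 spans 1.91 Å to 1.95 Å over the card's middle eight tenths, is estimated at 1.93 Å and calculated at 1.93 Å; C3-O2 spans 2.06 Å to 2.20 Å over the card's middle eight tenths, is estimated at 2.14 Å and calculated at 2.13 Å.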